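Which bonds change in the step `C[C@H]1CCCC(C)([C@H]1CC[C:1](C(Cc1c(cc(C)c(C=O)c1O)O)=O)=[CH2:4])C.C1C[CH:5]CCC1>>[C:1](CC[C@@H]1C(CCC[C@@H]1C)(C)C)(C(=O)Cc1c(O)c(c(cc1O)C)C=O)[CH2:4][CH:5]1CCCCC1`, how long are they at the transition state, and how large is the barrier? C4-C5 forms, between the methylene carbon C4 of the substrate and the radical carbon C5 of the cyclohexyl radical. C4-C1 turns into a single bond, and as drawn nothing breaks. In the substrate, C4 carries two hydrogens and has C1 as its only carbon neighbour. C1 bears the carbonyl group and a two-carbon chain that runs to a substituted cyclohexane ring. Beyond the carbonyl carbon, a methylene group links to a benzene ring with two hydroxyl groups, a methyl group and a formyl group. C5 carries one hydrogen and two ring carbons. The radical partner is a six-membered ring of carbons. The change drawn is an attack of a carbon radical at the unsubstituted end of an alkene that bears a carbonyl group. In the product, C1 is drawn as the radical centre, and C4 links it to the cyclohexyl ring.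

What does C4-C1 measure in the substrate? The computation gives C4-C1 at 1.33 Å at the start of the path. How close are C4 and C5 in the transition state, and what is C4-C1 there? The optimised structure shows C4-C5 at 2.45 Å at the saddle point, beside C4-C1 of length 1.35 Å at the transition state. And in the product? That structure has C4-C5 measuring 1.57 Å at the path's end, beside C4-C1 of length 1.49 Å at the product end.

What is the barrier, and where does the step finish? For the energies, numbers mean gas-phase electronic energy, measured from the complex of the two partners. The structures and energies were computed with OrbMol v2, a neural network potential. The calculation returns a barrier that comes to 1.3 kcal/mol. Next comes a reaction energy of -30.0 kcal/mol between the path's two minima. Just one starting conformer and arrangement of the partners was followed. The potential stands in for ωB97M-V with def2-TZVPD.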